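Start with what sits on the reacting atoms in `CC(=O)[N-:1]/[N+:8](C)=[N:7]/C.CC[C:2]#[C:4]C>>CC[C:2]1=[C:4](C)[N:1](C(C)=O)[N:8](C)[N:7]1C`: N1 carries an acetyl group and a formal negative charge, N7 carries a methyl group, and the central nitrogen N8, with a methyl group of its own, carries the formal positive charge. On the alkyne, C2 bears an ethyl group and C4 a methyl group. As drawn, from left to right, this step is a 1,3-dipolar cycloaddition of an azimine to an alkyne.

What are the two molecules on the left? The azimine `C/[N:7]=[N+:8](\C)[N-:1]C(C)=O` is an open chain of three nitrogens, N1, N8 and N7, with a double bond between N7 and N8. The alkyne `C[C:4]#[C:2]CC` has a different group at each end of its triple bond, which gives you two possible ways to pair its carbons with the ends of the chain. And what stands on the right? You find one neutral molecule, `CC[C:2]1=[C:4](C)[N:1](C(C)=O)[N:8](C)[N:7]1C`, with a five-membered ring of three nitrogens and two carbons, and the formal charges of the chain are gone. Which pairing does the drawing show? N7-C2 forms, joining the methyl-bearing nitrogen to the ethyl-bearing carbon, and N1-C4 forms, joining the acetyl-bearing nitrogen to the methyl-bearing carbon. What is gone from the left side? N7-N8 drops to a single bond, and C2-C4, drawn triple on the left, is drawn double on the right.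

For both reaction energies the reactant side's energy is taken off the product side's: a difference between the separate, relaxed molecules of the two sides; geometries, harmonic frequencies and energies are all computed at B3LYP-D3(BJ)/def2-SVP in the gas phase; in this class two molecules become one. In electronic energy the reaction energy is -60.7 kcal/mol, with zero-point energy -56.4 kcal/mol: this step's correction comes to +4.3 kcal/mol. Every vibration keeps some energy even at absolute zero, its zero-point energy; where two molecules join, part of their translation and rotation turns into new vibrations, which add to the product side's zero-point energy. Across all classes, over 22,029 computed steps in which two molecules become one (none larger than 28 non-hydrogen atoms), the corrections centre on a median of +4.5 kcal/mol, with four in five between +3.4 kcal/mol and +5.6 kcal/mol; where no class is known, add 4.5 kcal/mol to the electronic reaction energy and keep a margin of 1.1 kcal/mol. That margin comes from the classes counted, most of them cycloadditions, and holds less often outside them. +4.1 kcal/mol is the median correction of 413 counted steps of this one class; four in five of them lie from +3.6 kcal/mol to +4.5 kcal/mol; this step's own correction lies inside that range. The class's rule gives a further step's reaction energy with zero-point energy as its electronic reaction energy plus 4.1 kcal/mol, give or take 0.5 kcal/mol, as far as that range reaches from the median; it is the correction's spread that the margin measures: how accurate the reaction energy is at this level is another matter. The coarser rule, worked on this step, gives -56.2 kcal/mol where the calculation has -56.4 kcal/mol: 0.2 kcal/mol apart, inside the coarser rule's margin of 1.1 kcal/mol. By the class's median, -60.7 kcal/mol plus 4.1 kcal/mol, the estimate for this step is -56.6 kcal/mol: a gap of 0.2 kcal/mol to the computed -56.4 kcal/mol, inside the class's margin of 0.5 kcal/mol; on this step neither rule is the closer.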